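Which groups sit at the reacting atoms? In `CC(=O)O/[CH:4]=[CH:6]/[CH:3]=[CH:9]/C`, a pentadienyl acetate, C4 carries the acetoxy group through its oxygen and C9 carries a methyl group; these two carbons are the ends of a chain of two conjugated double bonds. In `N#C[C:8]#[CH:2]`, a terminal alkyne, C8 carries the cyano group and C2 carries a hydrogen. The product side holds one molecule, the cyclohexadiene `CC(=O)O[C@H:4]1[CH:6]=[CH:3][C@@H:9](C)[CH:2]=[C:8]1C#N`.

The step drawn here, read from left to right, is a Diels-Alder reaction with an alkyne as the dienophile.

What is new on the product side? Two bonds form. C9-C2 joins the methyl-bearing end of the chain to the hydrogen-bearing alkyne carbon, and C4-C8 joins the acetoxy-bearing end to the cyano-bearing alkyne carbon. The ring has six carbons: C4, C6, C3, C9, C2 and C8.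

What is gone? No link between labelled atoms is lost; the change lies in the multiple bonds. C6-C4 drops to a single bond, C9-C3 drops to a single bond, and C3-C6 rises to a double bond. C2-C8, a triple bond in the alkyne, is a double bond in the ring.

What do the four joined carbons look like in the product? C4 and C9 are stereocentres, each with one hydrogen. C8 and C2 are alkene carbons.

All energies are electronic energies in the gas phase; by reaction energy is meant the difference between the separate, relaxed molecules of the two sides; both levels are run on one set of geometries, from B3LYP-D3(BJ)/def2-SVP.

The reaction energy of this step is -60.9 kcal/mol at M06-2X/def2-TZVP, -65.2 kcal/mol at ωB97M-V/def2-TZVP, a shift of -4.3 kcal/mol.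

Within the class, over 121 counted steps, the median shift is -4.1 kcal/mol and eight of ten fall between -5.1 kcal/mol and -3.3 kcal/mol; among those counted, this step lies inside that span.

Given a further step of the class, the class's rule gives that step's reaction energy at ωB97M-V/def2-TZVP as the one at M06-2X/def2-TZVP less 4.1 kcal/mol, with a margin of 1.0 kcal/mol (how far that span reaches from its median); it is the shift's spread that the margin measures: how near either level comes to the true value is another matter.

Worked on this step, -60.9 kcal/mol less 4.1 kcal/mol makes -65.0 kcal/mol; at ωB97M-V/def2-TZVP the calculation gives -65.2 kcal/mol; the two values lie 0.2 kcal/mol apart, inside the margin.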